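`C[C:6](=[O:5])[SiH2:2]C1CC1`

Read off the structures as drawn, the carbonyl carbon C6 carries a methyl group and the silicon atom Si2, and Si2 in turn carries two hydrogens and a cyclopropyl group: `C[C:6](=[O:5])[SiH2:2]C1CC1>>C[C:6][O:5][SiH2:2]C1CC1`. As drawn, from left to right, this step is a 1,2-shift of silicon from carbon to oxygen in an acylsilane.

The reactant is an acetyl group bonded through its carbonyl carbon to silicon. C6 has three neighbours: the methyl carbon, O5 through a double bond and Si2 through a single bond. O5 is bonded to C6 alone, as the terminal atom of the carbonyl group. Si2 has four neighbours: C6, the two hydrogens and one carbon of the cyclopropyl group. That group is a saturated three-membered ring of carbon atoms, joined to silicon through a ring carbon that also bears one hydrogen; the other two ring carbons are methylene units. Si2 and O5 are both attached to C6, so one atom separates them in the reactant. Neither molecule carries a formal charge on any atom.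

All the changes lie among Si2, O5 and C6. Si2-C6 breaks. Si2-O5 forms as a new bond. C6-O5 drops to a single bond. The bonds of the methyl group and of the cyclopropyl ring stand on neither side of the change. In the product, O5 bears two neighbours, C6 and Si2, and silicon bears O5 where it bore C6. C6 is now a neutral carbene carbon with two bonds, one to the methyl group and one to O5.

In this class one molecule passes through the saddle point; level, geometries and harmonic frequencies: B3LYP-D3(BJ)/def2-SVP, gas phase; both barriers count from the reactant at its lowest located minimum. Vibrations keep half a quantum each even at absolute zero: the zero-point energy; its change on the way to the saddle point goes into the barrier. 35.6 kcal/mol in electronic energy, 34.8 kcal/mol with zero-point energy: a correction of -0.8 kcal/mol. Over 81 counted reactions of the class: a median of -0.7 kcal/mol, -1.1 kcal/mol to -0.4 kcal/mol for four in five. For a further reaction of the class: its electronic barrier less 0.7 kcal/mol, margin 0.4 kcal/mol: enough in at least four of five counted reactions. For this reaction the median correction gives 34.9 kcal/mol, the computed barrier 34.8 kcal/mol: a gap of 0.1 kcal/mol, inside the margin. This step's electronic barrier is better taken from ωB97M-V/def2-TZVP, which on the same geometries gives 27.9 kcal/mol.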